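Question: for the ring closure `C[C:4]#[N+:3][O-:7].CC[C:6](C(=O)OC)=[CH2:1]>>CC[C@@:6]1(C(=O)OC)[C:4](C)=[N:3][O:7][CH2:1]1`, how high is the barrier at each of several levels of theory, and how far does each stand from the value at the level of the geometries?

Answer. Start with the groups on the reacting atoms. In `C[C:4]#[N+:3][O-:7]` the carbon C4 bears a methyl group and is triply bonded to N3, which carries the formal positive charge; O7, bonded to N3 alone, carries the negative one. In `CC[C:6](C(=O)OC)=[CH2:1]` the alkene carbon C6 bears an ethyl group and the methyl ester group, while C1 is an unsubstituted methylene end. The product `CC[C@@:6]1(C(=O)OC)[C:4](C)=[N:3][O:7][CH2:1]1` tells which atoms join. C4-C6 forms and O7-C1 forms, so the substituted alkene carbon ends up beside the methyl-bearing carbon, and the methylene end is attached to oxygen. C4-N3 drops to a double bond and C6-C1 drops to a single bond. C6 becomes a quaternary stereocentre. At the saddle point the reacting atoms form a ring of five atoms, with the ester carbonyl group s-trans to the reacting C6-C1 double bond.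

The saddle point and the minima on both sides were optimised at B3LYP-D3(BJ)/def2-SVP, and every other level is a single point on those geometries. What remains open is this: what does each level make of the barrier, and of the energy set free?

One convention comes before the energies: unless something else is named, an energy here is an electronic energy at B3LYP-D3(BJ)/def2-SVP in the gas phase, and a barrier is counted from the separated molecules.

As for the barriers, on the geometries optimised at B3LYP-D3(BJ)/def2-SVP, the saddle point's and those of the minima on both sides, the barrier in electronic energy above the separated molecules in the gas phase comes to 7.1 kcal/mol at B3LYP-D3(BJ)/def2-SVP, 14.2 kcal/mol at B3LYP/6-31G(d), 10.4 kcal/mol at M06-2X/6-31G(d), 9.7 kcal/mol at PBE0-D3(BJ)/def2-TZVP, 11.3 kcal/mol at ωB97M-V/def2-TZVP and 14.0 kcal/mol at ωB97X-D/def2-TZVP.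

Now the reaction energies, level by level. At the level of the geometries the ring closure has a reaction energy in electronic energy between the separate, relaxed molecules of the two sides at B3LYP-D3(BJ)/def2-SVP in the gas phase that comes to -38.8 kcal/mol. Next stands a reaction energy in electronic energy between the separate, relaxed molecules of the two sides at B3LYP/6-31G(d)//B3LYP-D3(BJ)/def2-SVP in the gas phase that comes to -34.0 kcal/mol. Then comes a reaction energy in electronic energy between the separate, relaxed molecules of the two sides at M06-2X/6-31G(d)//B3LYP-D3(BJ)/def2-SVP in the gas phase that comes to -48.0 kcal/mol. The fourth entry is a reaction energy in electronic energy between the separate, relaxed molecules of the two sides at PBE0-D3(BJ)/def2-TZVP//B3LYP-D3(BJ)/def2-SVP in the gas phase that comes to -42.5 kcal/mol. The calculation then finds a reaction energy in electronic energy between the separate, relaxed molecules of the two sides at ωB97M-V/def2-TZVP//B3LYP-D3(BJ)/def2-SVP in the gas phase that comes to -45.4 kcal/mol. The series closes with a reaction energy in electronic energy between the separate, relaxed molecules of the two sides at ωB97X-D/def2-TZVP//B3LYP-D3(BJ)/def2-SVP in the gas phase that comes to -41.0 kcal/mol.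

Finally the shifts of the barrier against the level of the geometries, in the same order. In electronic energy in the gas phase, the change from B3LYP-D3(BJ)/def2-SVP to B3LYP/6-31G(d)//B3LYP-D3(BJ)/def2-SVP raises the barrier, counted from the separated molecules, by 7.0 kcal/mol. In electronic energy in the gas phase, the change from B3LYP-D3(BJ)/def2-SVP to M06-2X/6-31G(d)//B3LYP-D3(BJ)/def2-SVP raises the barrier, counted from the separated molecules, by 3.3 kcal/mol. In electronic energy in the gas phase, the change from B3LYP-D3(BJ)/def2-SVP to PBE0-D3(BJ)/def2-TZVP//B3LYP-D3(BJ)/def2-SVP raises the barrier, counted from the separated molecules, by 2.5 kcal/mol. In electronic energy in the gas phase, the change from B3LYP-D3(BJ)/def2-SVP to ωB97M-V/def2-TZVP//B3LYP-D3(BJ)/def2-SVP raises the barrier, counted from the separated molecules, by 4.2 kcal/mol. In electronic energy in the gas phase, the change from B3LYP-D3(BJ)/def2-SVP to ωB97X-D/def2-TZVP//B3LYP-D3(BJ)/def2-SVP raises the barrier, counted from the separated molecules, by 6.9 kcal/mol.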